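A: The reactant as drawn is `CC(C)CC[S:3][O:8][CH2:1][C:4]#[CH:5]`. S3 carries a branched alkyl chain and is bonded to O8. O8 is bonded to the methylene carbon C1, and C1 is joined to C4, the inner carbon of a terminal triple bond that ends at C5.

B: And the other end of the arrow?

A: The full change is `CC(C)CC[S:3][O:8][CH2:1][C:4]#[CH:5]>>CC(C)CC[S@@:3]([CH:5]=[C:4]=[CH2:1])=[O:8]`. On the right, S3 holds the branched chain, O8 and C5, and C1 has become the methylene end of an allene. C5-S3 forms and C1-O8 breaks. As drawn, from left to right, this step is a [2,3]-sigmatropic rearrangement of a propargylic sulfenate to an allenyl sulfoxide.

B: Leave the numbers aside for now. What would one expect from these structures alone?

A: The forecaster reasoned that a weak sulfur-oxygen single bond and a carbon-oxygen single bond would be traded for a very strong sulfur-oxygen double bond and a sulfur-carbon bond. It expected a large driving force from that trade. A step with such a driving force should have an early transition state, with S3 still distant from C5 and the triple bond largely intact.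

B: And the sequence of the two bonds?

A: The forecaster thought C1-O8 would be the weakest link, so that bond should stretch appreciably before C5-S3 developed. It expected one smooth event with no intermediate. It expected a facile thermal shift of a weak sulfenate.

B: Then to the path. On what footing do the energies and bond orders stand?

A: Unless something else is named, an energy here is an electronic energy at B3LYP-D3(BJ)/def2-SVP in the gas phase, and a barrier is counted from the minimum at the reactant end of the path. By bond order is meant the Wiberg bond order in the IAO basis.

B: Where does the transition state lie?

A: The transition state lies at 45% of the stretch of the path in which the bonds change.

B: And what do C5-S3 and C1-O8 look like at that spot?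

A: 45% into the stretch of the path in which the bonds change, the electronic energy at B3LYP-D3(BJ)/def2-SVP in the gas phase stands at 21.7 kcal/mol above the minimum at the reactant end of the path; C5-S3 is 2.28 Å long (bond order 0.42), C1-O8 is 1.87 Å long (0.49).

B: How high is that saddle point?

A: The climb comes out as a 22.7 kcal/mol barrier in electronic energy above the minimum at the reactant end of the path at ωB97M-V/def2-TZVP//B3LYP-D3(BJ)/def2-SVP in the gas phase and as a 21.7 kcal/mol barrier in electronic energy above the minimum at the reactant end of the path at B3LYP-D3(BJ)/def2-SVP in the gas phase. The blind forecast of 18.0 kcal/mol for the barrier in electronic energy above the minimum at the reactant end of the path at B3LYP-D3(BJ)/def2-SVP in the gas phase was 3.7 kcal/mol too low.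

B: Now take C5-S3 and C1-O8 in turn. How far along the stretch does each reach the middle of its change?

A: C5-S3 reaches half of its change at 44% of the stretch of the path in which the bonds change, and C1-O8 reaches half of its change at 46% of that stretch. C5-S3 and C1-O8 are about equally far along at the transition state. As for the sequence, the blind forecast that C1-O8 would change before C5-S3 along the path stays open: the calculation does not settle it.

B: And the place of the transition state among the bond changes?

A: On its position: the blind forecast that the transition state would be early does not hold: judged by how far the bond changes have come at the transition state, 50% on average (under 40% early, over 60% late), the transition state is central; the per cent of the stretch says where it lies on the way, which is another measure. The blind forecast that the path would run in one stage holds: along the path the bonds change in one stage.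

B: What do C5-S3 and C1-O8 show toward the close of the stretch?

A: 99% into the stretch of the path in which the bonds change, the electronic energy at B3LYP-D3(BJ)/def2-SVP in the gas phase stands at 9.7 kcal/mol above the minimum at the reactant end of the path; C5-S3 is 1.88 Å long (bond order 0.77), C1-O8 is 2.78 Å long (0.05). At 99% of that stretch the path is not yet at its end: the energy there lies 5.2 kcal/mol above the minimum at the product end of the path. The calculation gives a reaction energy of 4.5 kcal/mol in electronic energy between the minima at the two ends of the path at B3LYP-D3(BJ)/def2-SVP in the gas phase. Oxidised sulfur needs a larger basis than def2-SVP. On the same geometries the more reliable ωB97M-V/def2-TZVP gives this step a reaction energy of -4.3 kcal/mol. In electronic energy the step is therefore downhill, not uphill.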